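Bonds to make in `O=c1o[cH:4][cH:6][c:5](-c2ccccc2)[cH:1]1.OC[C:7]#[CH:2]>>O=C1O[C@H:4]2[CH:6]=[C:5](c3ccccc3)[C@@H:1]1[C:7](CO)=[CH:2]2`: C1-C7 and C4-C2; bonds that change order: C5-C6, C1-C5, C6-C4 and C7-C2. As drawn, from left to right, this step is a Diels-Alder reaction of a 2-pyrone with an alkyne.

The pyrone is a six-membered ring. Going round it: the carbonyl carbon, the ring oxygen, C4, C6, C5 and C1, with C1 bonded back to the carbonyl carbon. As drawn, its carbon-carbon double bonds are C1-C5 and C6-C4, joined through the single bond C5-C6. C4 carries one hydrogen and the ring oxygen. C1 carries one hydrogen and the carbonyl carbon. C6 carries one hydrogen, and C5 carries the phenyl group.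

The partner is propargyl alcohol. C2 is the terminal alkyne carbon, with one hydrogen; C7 is the internal alkyne carbon, with the hydroxymethyl group. C1 and C4 are the two ends of the pyrone's four-carbon stretch, and these are the atoms that meet the alkyne: C1 with C7, C4 with C2.

C1-C7 forms and C4-C2 forms. C7-C2 drops to a double bond. C1-C5 drops to a single bond, C6-C4 drops to a single bond, and C5-C6 rises to a double bond.

New in the product is a six-membered carbon ring running through C1, C5, C6, C4, C2 and C7. The carbonyl carbon and the ring oxygen now form a two-atom bridge between C1 and C4, and each of these two bridgehead carbons keeps its one hydrogen. The phenyl group on C5 and the hydroxymethyl group on C7 both stand on carbons bonded to C1.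

The geometries come from B3LYP-D3(BJ)/def2-SVP; the barriers, electronic energies in the gas phase, count from the separated molecules. The barrier of this step: 16.9 kcal/mol at B3LYP-D3(BJ)/def2-SVP; 20.2 kcal/mol at B3LYP-D3(BJ)/def2-TZVP; the move, +3.3 kcal/mol. The class's own record, 77 steps computed alike: a median move of +3.7 kcal/mol, eight of ten from +3.1 kcal/mol to +4.6 kcal/mol: this step lies inside that span. The barrier at B3LYP-D3(BJ)/def2-SVP with the class's median added came within 0.9 kcal/mol of the barrier at B3LYP-D3(BJ)/def2-TZVP in eight of ten or more of these steps: allow for as much on a next step of the class. For this step too the sum came within the allowance: 20.6 kcal/mol, 0.4 kcal/mol from its barrier at B3LYP-D3(BJ)/def2-TZVP; without the median added the miss is 3.3 kcal/mol; this step is itself among the 77 steps counted.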